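What actually changes in this step, atom by atom, from one side of the arrow to the other? Take the groups beside the reacting atoms as they are drawn: `C[N+:7](C)([O-:8])[CH2:9]/[CH:1]=[CH:2]/c1ccco1>>C[N:7](C)[O:8][C@@H:2](c1ccco1)[CH:1]=[CH2:9]`. As drawn, from left to right, this step is a [2,3]-Meisenheimer rearrangement of an allylic amine oxide. The left side is one molecule, `C[N+:7](C)([O-:8])[CH2:9]/[CH:1]=[CH:2]/c1ccco1`. Its nitrogen, N7, bears two methyl groups and a formal positive charge, and the oxygen on it, O8, bears a formal negative charge. C9 is a methylene carbon joining N7 to an alkene whose two carbons are C1 and C2. On C2 sits a furan ring, attached through the ring carbon next to the ring oxygen. The right side is also one molecule, `[CH2:9]=[CH:1][C@@H:2]([O:8][N:7](C)C)c1ccco1`, and it carries no formal charge on any atom. The new bond is C2-O8, which forms between the oxygen and the carbon bearing the furan ring. The bond that is gone is C9-N7, which breaks and parts the methylene carbon from the nitrogen. The alkene changes its place in the chain: C1-C9 rises to a double bond, and C2-C1 drops to a single bond. C9 is now the terminal methylene end of a vinyl group on C2. C2 is a stereocentre on the right, drawn with one configuration, and the left side has no stereocentre. Everything here is at B3LYP-D3(BJ)/def2-SVP in the gas phase, the geometries and harmonic frequencies too; in this class one molecule becomes another; both reaction energies are taken between the reactant and the product, each at its lowest located minimum, the reactant side's energy being taken off the product side's; each species counts as an ideal gas at 1 atm, 298.15 K; what is called the entropy term is minus the temperature times the change of entropy: plus where entropy is lost, minus where it is gained. The electronic reaction energy of this step, -9.2 kcal/mol, becomes -10.9 kcal/mol in free energy: the correction amounts to -1.7 kcal/mol. -1.1 kcal/mol is the entropy term by itself: with the count of molecules unchanged, translation carries over and rotation nearly so; zero-point energy and thermal enthalpy account for the other -0.6 kcal/mol of the correction. Taking every class together, over 17,607 computed steps in which one molecule becomes another, none larger than 26 non-hydrogen atoms, the corrections have +0.1 kcal/mol as their median, and four in five of them lie from -1.6 kcal/mol to +3.1 kcal/mol; where no class is known, the rule by the count of molecules adds nothing to the electronic reaction energy; keep a margin of 3.0 kcal/mol. Taken by itself, this class has 91 counted steps with a median correction of -1.8 kcal/mol, and -2.5 kcal/mol to -1.0 kcal/mol holds four in five; this step lies inside that range. The class's rule gives a further step's reaction energy in free energy as its electronic reaction energy less 1.8 kcal/mol, and its margin is 0.8 kcal/mol, which is that range's greatest distance from the median and holds at least four in five of the counted corrections; the margins told here describe the correction's spread, not the reaction energy's accuracy. On this step the rule by the count of molecules adds nothing: -9.2 kcal/mol against -10.9 kcal/mol computed, 1.7 kcal/mol apart, inside the count's margin of 3.0 kcal/mol. The class's rule, worked likewise: -9.2 kcal/mol less 1.8 kcal/mol gives -11.0 kcal/mol, and that lies 0.1 kcal/mol from the computed -10.9 kcal/mol, inside the class's margin of 0.8 kcal/mol; here the class's rule comes nearer.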